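Start with the ring in which the bonds change: at the saddle point of `C[C@@H:3](O)[C@H:7]1C[C@H:1]1[CH3:9]>>C/[C:3](O)=[CH:7]\C[CH:1]=[CH2:9].[H][H]` the reacting atoms form a ring of six atoms, running through C3, C7, C1, C9, H9 and H3. What can be checked on the drawn structures? The reactant holds a three-membered carbon ring. C3 bears a hydroxyl group, a methyl group and H3, and it is joined to C7, a member of that ring. C1, the neighbour of C7 in the ring, carries C9, a methyl group that holds H9. The new bond is H3-H9. C3-H3, C9-H9 and C7-C1 break. C3-C7 rises to a double bond, and C1-C9 rises to a double bond.

Where do the structures behind any energy come from? The saddle point and the minima on both sides were optimised at B3LYP-D3(BJ)/def2-SVP in the gas phase. Energies at B3LYP/def2-SVP and ωB97M-V/def2-TZVP are single points on those same structures. A sceptic has three questions here. What does a change of level do to the barrier of this one saddle point? How high is the barrier at each level? And what is the reaction energy at each level?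

A number needs its terms stated: barriers are counted from the minimum at the reactant end of the path; unless something else is named they are given in electronic energy, in the gas phase, at B3LYP-D3(BJ)/def2-SVP. What happens at B3LYP/def2-SVP? On these structures, going from B3LYP-D3(BJ)/def2-SVP to B3LYP/def2-SVP//B3LYP-D3(BJ)/def2-SVP, in electronic energy in the gas phase, raises the barrier, counted from the minimum at the reactant end of the path, by 2.5 kcal/mol. And at ωB97M-V/def2-TZVP? In the calculation, going from B3LYP-D3(BJ)/def2-SVP to ωB97M-V/def2-TZVP//B3LYP-D3(BJ)/def2-SVP, in electronic energy in the gas phase, raises the barrier, counted from the minimum at the reactant end of the path, by 9.7 kcal/mol. How high, then, is the barrier at each level? As computed, keeping the structures of the saddle point and of the minima on both sides as B3LYP-D3(BJ)/def2-SVP gave them, the barrier in electronic energy above the minimum at the reactant end of the path in the gas phase is 66.5 kcal/mol at B3LYP-D3(BJ)/def2-SVP, 69.0 kcal/mol at B3LYP/def2-SVP and 76.2 kcal/mol at ωB97M-V/def2-TZVP.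

The last question concerns the minima at the two ends of the path. The calculation gives a 26.9 kcal/mol reaction energy in electronic energy between the minima at the two ends of the path at B3LYP-D3(BJ)/def2-SVP in the gas phase. Next comes a 26.6 kcal/mol reaction energy in electronic energy between the minima at the two ends of the path at B3LYP/def2-SVP//B3LYP-D3(BJ)/def2-SVP in the gas phase. The third figure is a 29.2 kcal/mol reaction energy in electronic energy between the minima at the two ends of the path at ωB97M-V/def2-TZVP//B3LYP-D3(BJ)/def2-SVP in the gas phase.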